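Read as drawn, the reaction is `c1cccc(c1-c1c([CH:4]=[O:3])cccc1)-c1ccccc1.CC1N(C)[C:8]N(C)C=1C.CO>>c1c(cccc1)-c1c(-c2c(cccc2)[C@H:4]([c:8]2n(C)c(C)c(C)[n+]2C)[O-:3])cccc1.CO`. In the substrate, C4 carries O3 through a double bond, along with one hydrogen and a benzene ring. The ring position next to that attachment holds a second benzene ring, and the position next to the link on that ring holds a third. The tetramethylimidazolylidene is a five-membered ring with four methyl groups: one on each nitrogen and one on each of the two carbons joined by the ring double bond. Between the two nitrogen atoms stands C8, which carries no further substituent. The methanol appears unchanged on both sides of the arrow. In kind, the step is an addition of an N-heterocyclic carbene to an aldehyde, with methanol beside the oxygen.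

In the product, C4-C8 is a new bond, and O3-C4 becomes a single bond. The drawing places a formal negative charge on O3 and a formal positive charge on a ring nitrogen. The structures leave the numbers open. How close do C4 and C8 stand at the transition state? How much double-bond character does O3-C4 show there? What is the barrier, and what is the energy balance of the step?

Here, the Wiberg bond orders come from GFN2-xTB. At the saddle point, the computed structure shows C4-C8 at 2.14 Å at the transition state and a C4-C8 bond order of 0.34. On the aldehyde side, the same structure holds an O3-C4 bond order of 1.60. The optimised structures also give C4-C8 measuring 1.52 Å at the path's product end.

Now the energies. In what follows, barriers count from the minimum at the start of the path, as gas-phase free energy (Grimme's treatment of low modes, 298 K, 1 atm); at the start of the path the molecules lie together as one complex. The neural network potential OrbMol v2 yielded both geometries and energies. The potential was trained to match ωB97M-V with def2-TZVPD. A small network trained on related steps at the potential's target DFT level corrected the electronic energies. For this step, the calculation arrives at a barrier of 4.7 kcal/mol. For the balance of the step, it has an energy change of -9.5 kcal/mol from start to end of the path, the products lying together as one complex. The barrier counts from a single conformer and arrangement of the partners, and a lower one may exist. Not drawn is a hydrogen bond at all three points, from a hydroxyl hydrogen of the methanol to O3. Thermal terms come from the potential without the correction.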